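Two molecules stand on the left of the drawing, and the groups on their reacting atoms can be read straight off it: `C1CC1[NH2+:3][BH3-:7].C/[N:5]=[CH:4]/c1ccoc1>>C1CC1[NH:3][BH2:7].C[NH:5][CH2:4]c1ccoc1`. As drawn, from left to right, this step is a transfer of two hydrogens from an amine borane to an imine. In the amine borane `[BH3-:7][NH2+:3]C1CC1`, N3 carries a cyclopropyl group, the hydrogen H3 and the boron B7, with a formal plus charge on N3 and a formal minus charge on B7. B7 holds three hydrogens, and one of them is H7. In the imine `C/[N:5]=[CH:4]/c1ccoc1`, N5 carries a methyl group, C4 carries one hydrogen and a furan ring, and a double bond joins the two atoms. The hydrogen H3 passes from nitrogen to nitrogen: H3-N3 breaks and H3-N5 forms. The hydrogen H7 passes from boron to carbon: B7-H7 breaks and H7-C4 forms. C4-N5 drops to a single bond. In the product `C[NH:5][CH2:4]c1ccoc1`, N5 now bears the former H3 and C4 bears the former H7 as its second hydrogen. In the product `[BH2:7][NH:3]C1CC1`, N3 bears one hydrogen, B7 bears two, and both atoms are neutral. Harmonic frequencies, geometries and energies all come from B3LYP-D3(BJ)/def2-SVP, gas phase; both barriers are heights above the separated molecules; throughout this class two molecules meet at the saddle point. The energy that vibrations keep at absolute zero, the zero-point energy, differs between starting point and saddle point: that difference is added to the electronic barrier. A correction of -2.6 kcal/mol leads from this step's barrier of 8.4 kcal/mol in electronic energy to 5.8 kcal/mol with zero-point energy. 113 of this class's steps give a median correction of -1.4 kcal/mol; their middle four fifths span -1.9 kcal/mol to -0.8 kcal/mol; the step told here lies under that range. The class's lesson for a further step: electronic barrier less 1.4 kcal/mol for the barrier with zero-point energy; a margin of 0.6 kcal/mol covered at least four in five counted steps. Applied here the rule yields 7.0 kcal/mol, the calculation 5.8 kcal/mol; that leaves 1.2 kcal/mol, which is outside the margin. This step's electronic barrier is better taken from ωB97M-V/def2-TZVP, which on the same geometries gives 15.6 kcal/mol.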